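The forecaster saw the two drawn structures, the list of bonds that change, the method and the medium. It saw no energy, no distance and no bond order. The reactant is `C=C/C=C\[C@@H](C)c1ccccc1` and the product is `C/C=C\C=C(/C)c1ccccc1`; with labels on the reacting atoms the step is `C[C@@H:3](c1ccccc1)/[CH:7]=[CH:9]\[CH:5]=[CH2:8]>>C/[C:3](c1ccccc1)=[CH:7]\[CH:9]=[CH:5]/[CH3:8]`.

What do the drawings alone require? H3 sits on C3, a carbon that also carries a methyl group and a phenyl group. C3 is joined to C7, and the chain runs on through C9 and C5 to the terminal methylene carbon C8. In the product the former H3 stands on C8. So H3-C3 breaks and H3-C8 forms. C3-C7 rises to a double bond and C9-C5 rises to a double bond. C7-C9 drops to a single bond and C5-C8 drops to a single bond. Counting H3, C3, C7, C9, C5 and C8 gives six atoms in the array that the hydrogen closes on its way across.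

How high should the climb be? The forecaster reasoned that the bond from a carbon with a methyl and a phenyl group to its hydrogen should already be weakened. It reasoned that the phenyl ring should steady the partly radical-like character that it pictured at C3 in the transition state. The forecaster thought that the product should be the more stable side, because its new double bond would be conjugated with the ring. From both effects it expected a barrier below the one it would assign to the same shift in a plain, unsubstituted pentadiene.

Where should the hydrogen stand at the top? The forecaster argued that a reaction running toward the more stable side should place its transition state somewhat toward the reactant. It therefore expected H3-C3 to be stretched less than H3-C8 would still have to close. The forecaster judged that the hydrogen would nevertheless lie between the two carbons, and its guess for the transition state was central.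

Now the geometry from the calculation. The transferring hydrogen starts with an H3-C3 distance of 1.10 Å at the reactant end of the path. At the saddle point the calculation gives 1.44 Å for H3-C8 and 1.42 Å for H3-C3 at the transition state. The motion across that point has a single imaginary frequency of 1583i cm-1.

How far have the two bonds to hydrogen changed there? For what comes next, the charges are IAO charges and the bond orders are of Wiberg's kind, in the IAO basis, at B3LYP-D3(BJ)/def2-SVP. The calculation gives a bond order of 0.45 for H3-C3 at the transition state and a bond order of 0.46 for H3-C8. In terms of progress, on average the two forming and breaking bonds stand at 49% of their change in bond order. As for the course of the step, the path runs in one stage, and along the path H3-C3 and H3-C8 change together.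

What of the carbon chain? At the same point the calculation gives a bond order of 1.26 for C3-C7 at the transition state and a bond order of 1.51 for C7-C9. The other two bonds of the chain show a bond order of 1.41 for C9-C5 and a bond order of 1.41 for C5-C8.

How high is the saddle point? For the energies, the level is M06-2X/def2-TZVP//B3LYP-D3(BJ)/def2-SVP in the gas phase and the energies are given in electronic energy, unless something else is named; a barrier is counted from the reactant at its lowest located minimum. The calculation gives a barrier of 36.3 kcal/mol in electronic energy above the reactant at its lowest located minimum at M06-2X/def2-TZVP//B3LYP-D3(BJ)/def2-SVP in the gas phase. Across the whole step it gives a reaction energy of -5.7 kcal/mol in electronic energy between the separate, relaxed molecules of the two sides at M06-2X/def2-TZVP//B3LYP-D3(BJ)/def2-SVP in the gas phase.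

The guesses can now be taken one at a time. On the height: the blind forecast of 31.0 kcal/mol for the barrier in electronic energy above the reactant at its lowest located minimum at M06-2X/def2-TZVP//B3LYP-D3(BJ)/def2-SVP in the gas phase came out 5.3 kcal/mol too low. On the bond that forms: the blind forecast of 1.47 Å for H3-C8 at the transition state came out 0.03 Å too long, which counts as a hit. On the bond that breaks: the forecast of 1.38 Å for H3-C3 came out 0.04 Å too short, which counts as a hit. On the look of the saddle point: the blind forecast that the transition state would be central holds: the transition state is central.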